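Let us put the reactant on the board, `C[C:8](C)=[N:5][CH2:4][N:2](N)[CH3:9]`, and read off what sits where. C8 is an imine carbon that carries two methyl groups and is doubly bonded to N5. N5 is joined to the methylene carbon C4, and C4 hangs on N2. N2 is a hydrazine nitrogen: it bears an amino group on one side and the methyl carbon C9 on the other, and H9 is one of the hydrogens on C9. Counting round from H9 through C9, N2, C4 and N5 to C8, we have six atoms, and these are the ring of six at the transition state.

The products are `C[CH:8](C)[N:5]=[CH2:4]` and `N[N:2]=[CH2:9]`. To get there, C8-H9 forms, C9-H9 breaks and C4-N2 breaks. C9-N2 rises to a double bond, C4-N5 rises to a double bond, and C8-N5 drops to a single bond. The molecule falls into two imine-type fragments, with the hydrogen carried across.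

What would one expect from the drawing alone? The forecaster reasoned that all six atoms could trade their bonds in a single cyclic event, so the path should run without an intermediate. The forecaster judged that the bonds lost and the bonds won should about balance in energy, so the transition state should sit midway. As to sequence, the forecaster pictured the hydrogen near the midpoint of its journey while the bond from C4 to N2 would still be largely there. The forecaster argued that the lone pair on N2 would expel C4 only once the new double bond to C9 was in place, so C8-H9 was expected to change before C4-N2; that role for the lone pair is mistaken, since a lone pair expels a group from an adjacent atom, not from its own. The forecaster thought that the nitrogen lone pairs should make the climb easier than in an all-carbon relative, and its guess for the barrier was set accordingly.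

Now we walk the path. Two conventions for what we write down: unless something else is named, an energy here is an electronic energy at B3LYP-D3(BJ)/def2-SVP in the gas phase, and a barrier is counted from the minimum at the reactant end of the path. Also, the bond orders are of Wiberg's kind, in the IAO basis and the charges are IAO charges.

We stop close to the top and look at the hydrogen between its two carbons and at the gap between C4 and N2: at 51% of the stretch of the path in which the bonds change the electronic energy at B3LYP-D3(BJ)/def2-SVP in the gas phase is 51.3 kcal/mol above the minimum at the reactant end of the path, with C8-H9 at 1.53 Å (bond order 0.30), C9-H9 at 1.25 Å (0.61), C4-N2 at 2.19 Å (0.39). The bond from C4 to N2 is thus already further broken than the forecaster pictured, while the hydrogen is still short of its midpoint. Where exactly is the saddle point? We find that the transition state lies at 52% of the stretch of the path in which the bonds change. On that position, the blind forecast that the transition state would be central holds: judged by how far the bond changes have come, the transition state is central.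

How high is the top? The path itself has a barrier in electronic energy above the minimum at the reactant end of the path at B3LYP-D3(BJ)/def2-SVP in the gas phase that comes to 51.4 kcal/mol. On the same geometries, the second functional yields a barrier in electronic energy above the minimum at the reactant end of the path at ωB97M-V/def2-TZVP//B3LYP-D3(BJ)/def2-SVP in the gas phase that comes to 60.2 kcal/mol. The blind forecast of 34.0 kcal/mol for the barrier in electronic energy above the minimum at the reactant end of the path at B3LYP-D3(BJ)/def2-SVP in the gas phase lies 17.4 kcal/mol under the calculated value.

Beyond the top we look again at the same three bonds, and at where H9 now belongs: at 76% of the stretch of the path in which the bonds change the electronic energy at B3LYP-D3(BJ)/def2-SVP in the gas phase is 35.0 kcal/mol above the minimum at the reactant end of the path, with C8-H9 at 1.11 Å (bond order 0.82), C9-H9 at 1.78 Å (0.09), C4-N2 at 2.32 Å (0.10).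

Is there any resting place along the way? Regarding the profile as a whole, the blind forecast that the path would run in one stage holds: the path runs in one stage.

That leaves the question of which bond goes when. The bond orders at the saddle point tell us that at the transition state, C4-N2 is further along than C8-H9. For the sequence over the whole path, the blind forecast that C8-H9 would change before C4-N2 along the path has the numbers leaning against it: they put C4-N2 ahead, though not by enough on every measure for a firm call.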